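`C[Si](C)(C)C/[C:8]([CH-:5][N+:4]#[C:6]C)=[N:3]\C`

The bonds at stake are C6-N3, which has to be made, and C5-C8, C6-N4 and C8-N3, which change their order, in the reaction `C[Si](C)(C)C/[C:8]([CH-:5][N+:4]#[C:6]C)=[N:3]\C>>C[Si](C)(C)C[c:8]1[cH:5][n:4][c:6](C)[n:3]1C`. No bond is broken outright: every atom of the reactant stays attached to its neighbours, and the one new link joins the two ends of an open chain. Reading the reactant from one end, N3 bears a methyl group and is doubly bonded to C8; C8 carries the trimethylsilylmethyl group and is singly bonded to C5; C5 bears one hydrogen and a formal negative charge and is singly bonded to N4; N4 bears a formal positive charge and is triply bonded to C6; and C6 carries the other methyl group. As drawn, the methyl group on N3 stands cis to the trimethylsilylmethyl group across C8-N3, so the chain through C5 and N4 lies on the side of N3 that holds its lone pair. C6 stands at the end of that chain. The product, `C[c:6]1[n:4][cH:5][c:8](C[Si](C)(C)C)[n:3]1C`, is an imidazole, a five-membered ring with two nitrogen atoms. Written with localised bonds, this ring holds a double bond at C5-C8 and another at C6-N4, with single bonds at C8-N3 and C6-N3. The product carries no formal charges. The trimethylsilylmethyl group, the two methyl groups and the hydrogen each stay on their atoms and take no part in the bond changes.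

Energies are electronic, at B3LYP-D3(BJ)/def2-SVP; the barrier is counted from the minimum at the reactant end of the path; each number in a solvent rests on single points at the gas-phase geometries and is set against the gas phase; 0.5 kcal/mol or less counts as about the same. In the calculation, the closure of C6-N3 comes with a barrier of 1.4 kcal/mol in the gas phase. With the conductor-like model, acetonitrile raises the barrier by 1.0 kcal/mol; toluene raises it by 0.6 kcal/mol. With SMD, acetonitrile raises the barrier by 1.0 kcal/mol; toluene raises it by 0.5 kcal/mol: the second counts as about the same as in the gas phase. The conductor-like model and SMD lie within 0.5 kcal/mol of each other in the barrier, for each solvent. By charge is meant the IAO charge. The labelled atoms are, as drawn, the methyl-bearing imine nitrogen N3, the carbon C8 that holds the trimethylsilylmethyl group, the hydrogen-bearing carbon C5, the nitrogen N4 and the methyl-bearing carbon C6; at them C6-N3 forms, C5-C8 rises to a double bond, C8-N3 drops to a single bond and C6-N4 drops to a double bond. The labelled atoms bear about as much charge, whatever its sign, at the transition state as at the reactant end of the path. In every 100 steps computed alike whose labelled atoms bear about as much charge, signs aside, at the transition state, acetonitrile in the conductor-like model lowers the barrier in 46, raises it in 18 and leaves it about the same in 36: this step belongs to the 18 with the higher barrier; in SMD acetonitrile raises this step's barrier.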